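The bonds to be made and broken are labelled in the reaction as drawn, `C[CH:2](C)[C:8]1([S@:6](C)=[O:7])CCCC1>>C[C:2](C)=[C:8]1CCCC1.C[S:6][OH:7]`. The step drawn here, read from left to right, is a sulfoxide syn elimination. One bond is new on the product side, H2-O7, and two are gone, H2-C2 and C8-S6. The left side is a single molecule, `C[CH:2](C)[C:8]1([S@:6](C)=[O:7])CCCC1`, a cyclopentane. Its ring carbon C8 bears the sulfinyl sulfur S6, and S6 carries a methyl group and the oxygen O7. C8 also bears C2, the central carbon of an isopropyl group. H2 is the single hydrogen on C2, and C8 bears none. S6 is a stereocentre in the reactant, drawn with a defined configuration. The two broken bonds start from neighbouring carbon atoms, C2 and C8, and the hydrogen of one ends on the oxygen attached to the sulfur of the other. The right side holds two molecules. One of them, `C[C:2](C)=[C:8]1CCCC1`, is a tetrasubstituted alkene, in which C2-C8 rises to a double bond. The other, `C[S:6][OH:7]`, is methanesulfenic acid, with S6 between its methyl group and O7, and with the former H2 on O7. The sulfur-oxygen bond is drawn double on the left and single on the right, and the sulfur of the product is drawn as no stereocentre. The class is one in which one molecule becomes two; the geometries, the harmonic frequencies and the energies all come from one level, B3LYP-D3(BJ)/def2-SVP in the gas phase; each reaction energy is the difference between the separate, relaxed molecules of the two sides: what the product side has, less what the reactant side has. The correction of this step is -3.6 kcal/mol: its reaction energy is 9.6 kcal/mol in electronic energy and 6.0 kcal/mol with zero-point energy. Splitting one molecule into two turns some vibrations into free motion; each vibration holds zero-point energy even at absolute zero, and the product side carries less of that energy: the shortfall is the correction. Over 8,900 computed steps of every class in which one molecule becomes two (up to 27 non-hydrogen atoms), -3.7 kcal/mol is the median correction, and from -5.0 kcal/mol to -2.4 kcal/mol lie four in five; for any such step of a class not counted here the rule by the count of molecules says: take 3.7 kcal/mol off its electronic reaction energy; margin 1.3 kcal/mol. In this one class 127 steps are counted: median correction -2.9 kcal/mol, four fifths of them between -3.2 kcal/mol and -2.5 kcal/mol; the step told here stands under that range. The class's own rule puts the reaction energy with zero-point energy of a further step of the class at its electronic reaction energy less 2.9 kcal/mol, margin 0.4 kcal/mol, and at least four in five of the counted corrections lie that near the median; the margins told here describe the correction's spread, not the reaction energy's accuracy. This step by the count of molecules: 5.9 kcal/mol, against 6.0 kcal/mol from the calculation, a gap of 0.1 kcal/mol, inside the count's margin of 1.3 kcal/mol. The class's rule, worked likewise: 9.6 kcal/mol less 2.9 kcal/mol gives 6.7 kcal/mol, and that lies 0.7 kcal/mol from the computed 6.0 kcal/mol, outside the class's margin of 0.4 kcal/mol; the nearer estimate is the one by the count of molecules.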